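Student: Here is the step, `C[N:3]=[N+:8]=[N-:5].CC(=O)OCC[C:9]#[CH:6]>>CC(=O)OCC[c:9]1[n:3](C)[n:8][n:5][cH:6]1`: which bonds have to be made and broken, and what is its barrier?

Tutor: N3-C9 and N5-C6 are the two bonds to make, and no bond is drawn as breaking outright. As drawn, from left to right, this step is a 1,3-dipolar cycloaddition of an azide to an alkyne. The azide is methyl azide: N3 carries the methyl group and has a double bond to N8, which bears the formal positive charge, and N8 has a double bond to N5, which bears the formal negative charge. The alkyne is a terminal one. Its end carbon, C6, carries a hydrogen, and C9 carries a two-carbon chain that ends at the oxygen of an acetate ester. C9-C6, a triple bond in the alkyne, stands in the product as a bond of the new ring, and N3-N8 and N8-N5 stand in that ring as well. The product is a triazole, a five-membered ring of three nitrogens and two carbons. The methyl group on N3 and the chain on C9 stand on neighbouring ring atoms, and N5-C6 closes the ring at the carbon with the hydrogen.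

A barrier is counted from the separated molecules; one level serves throughout, B3LYP-D3(BJ)/def2-SVP, and the energies are electronic; a solvent model enters by single points alone, on the geometries optimised in the gas phase. This step's barrier is 14.0 kcal/mol in a conductor-like polarizable continuum model of acetonitrile and 12.9 kcal/mol in the SMD (solvation model based on density) continuum model of acetonitrile: a change of -1.1 kcal/mol. Looking at all 465 counted steps of this class, the same change of model shifts the barrier by -1.1 kcal/mol in the median, and by -1.3 kcal/mol to -0.8 kcal/mol in eight of ten; this step, itself counted, lies within that span. If a further step of this class is in question, take 1.1 kcal/mol off its barrier in the conductor-like model of acetonitrile to estimate the one in the SMD model of acetonitrile, plus or minus 0.3 kcal/mol (so far does the span reach from its median); no error of a continuum model is in that margin, only the spread of the shift. Put to this step, the rule gives 14.0 kcal/mol less 1.1 kcal/mol, or 12.9 kcal/mol: to the tenth the barrier computed in the SMD model of acetonitrile; had nothing been taken off, 1.1 kcal/mol would lie between the two.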